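A bond forms and a bond breaks at palladium in this step: `[Pd:5]([CH2:3][CH2:4]c1[nH]c2cc(c(OC)cc2c1/C=C1\c2ccccc2NC1=O)C)([Br:6])<-[P:1](c1ccccc1)(C)C>>[PdH:5]<-1([Br:6])(<-[CH:4](c2c(/C=C3\c4ccccc4NC3=O)c3cc(c(cc3[nH]2)C)OC)=[CH2:3]1)<-[P:1](c1ccccc1)(C)C`. By the drawing, Pd5-H4 forms, and C4-H4 breaks; C4 joins Pd5 as part of the bound alkene. The drawing shows a beta-hydride elimination at palladium. C3 is a methylene carbon on Pd5, and C4, bonded to C3, carries the indole ring at the carbon next to its nitrogen. The adjacent ring carbon holds an oxindolylidene unit, and the benzene ring of the indole bears methoxy and methyl groups. The ligands on Pd5 at the start include dimethylphenylphosphine and bromide. The neural network potential OrbMol v2 provided energies and coordinates. At the start H4 and C4 are held by Pd5 in an agostic contact, which the drawing omits. On Pd5, C3 lies opposite P1 at the start and the former H4 opposite Br6 at the end, and no rearranged form was examined.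

The forecaster, who saw a note on the starting form, the drawing and the kind of step and no number, reasoned that the agostic start was already primed, with the barrier covering only the passage from contact to hydride and no opening of a site, and it looked for a small barrier. It judged that C3 opposite P1 set strong donors against each other, destabilising the start and weakening the Pd5-C3 bond, while the bromide across from the agostic hydrogen left the new Pd5-H4 bond free of any strong donor opposite. It pictured a comfortable product with hydride opposite bromide and the alkene opposite P1, the phosphine supporting the hold of the alkene on the metal. It reasoned that C4, benzylic to the electron-rich indole, carried developing positive character at the saddle, which eased cleavage of C4-H4, and that the new vinyl group also conjugated with the ring. Against this it set the bulky indole with its ortho oxindolylidene unit, which hindered side-on approach of C4 to Pd5, and the partial loss of conjugation on coordination. Trading a strong metal-carbon sigma bond and the agostic contact for a hydride and a pi bond led it to a roughly thermoneutral step, tipped a little uphill. It placed the saddle fairly late, with Pd5-H4 almost a full hydride bond and C4-H4 well stretched.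

The calculation gives energies first and distances after them. OrbMol v2 aims to copy ωB97M-V/def2-TZVPD, and a small network trained at this level on like steps corrected its electronic energies. Electronic energies contain no zero-point energy, and a hydrogen moves in this step. The scale is gas-phase electronic energy, from the first minimum. This step has a 1.9 kcal/mol barrier. The barrier comes from a single starting conformer. On the barrier the forecaster named 5.0 kcal/mol, which is 3.1 kcal/mol too high. Counted from the start, the final form is 4.4 kcal/mol lower. The guess for the end minus the start, 2.0 kcal/mol, turned out 6.4 kcal/mol too high. One barrier of the step, forward or back, is near the error of the method. At the outset C4-H4 is 1.23 Å, at the top 1.63 Å. For C4-H4 at the saddle point the forecast came to 1.48 Å, 0.15 Å too short. Pd5-H4 is 1.56 Å at the top and 1.53 Å at the finish. For Pd5-H4 in the transition state the forecast stood at 1.61 Å, 0.05 Å too long. The angle C4-H4-Pd5 is 89° at the top and 67° at the finish. Pd5-C4 is 2.30 Å at the outset and 2.25 Å at the top. Pd5-C3 passes from 2.01 Å through 2.12 Å at the top to 2.30 Å. C3-C4 is 1.48 Å at the outset, 1.41 Å at the top and 1.36 Å at the finish. At the outset Pd5-P1 is 2.36 Å, at the top 2.31 Å, at the finish 2.24 Å. Pd5-Br6 passes from 2.45 Å through 2.50 Å at the top to 2.55 Å.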